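On seeing `FC(F)[CH2:4][OH:3].COC(OC)[C:1](C)=[O:7]>>FC(F)[CH:4]=[O:3].COC(OC)[C@H:1](C)[OH:7]`, the forecaster thought of the difluoromethyl group on the alcohol carbon. The step drawn here, read from left to right, is an uncatalysed transfer of two hydrogens from an alcohol to a carbonyl group. Partner A is `[OH:3][CH2:4]C(F)F`, which bears C4, O3, H4 and H3, and partner B is `COC(OC)[C:1](C)=[O:7]`, which bears C1 and O7. In partner A, C4 bears H4, O3 and the difluoromethyl group, and O3 bears H3. In partner B, C1 is the carbonyl carbon, double-bonded to O7, and it also bears a methyl group and the dimethoxymethyl group. H4 has to move from C4 to C1, and H3 has to move from O3 to O7. H4-C1 and H3-O7 form, and H4-C4 and O3-H3 break. C4-O3 rises to a double bond, and C1-O7 drops to a single bond.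

The forecaster reasoned that the difluoromethyl group would pull electron density away from H4-C4, which should make C4 a poor source of hydride. It reasoned that the aldehyde being formed would suffer from the adjacent fluorines. The forecaster expected that a primary alcohol and a ketone should cost energy to become an aldehyde and a secondary alcohol, and the fluorines should add to that cost. The forecaster concluded that a step costing energy should have a transition state that resembles the products. It expected H4-C1 to be shorter than H4-C4 at that point, and it judged the transition state to be late. The forecaster guessed a figure for the barrier and a figure for each of those two lengths.

Now the calculation, beginning with the shape of the path. The path has a single stage, and the saddle point has a single imaginary frequency of 1316i cm-1. Turn to the carbon side, the route of H4. The product end of the path has H4-C1 measuring 1.11 Å at the product end of the path, and the optimised saddle structure has H4-C1 measuring 1.35 Å at the transition state. The forecast of 1.33 Å for H4-C1 proved 0.02 Å too short, which counts as a hit. At C4, the reactant end of the path has H4-C4 measuring 1.11 Å at the reactant end of the path, and the saddle structure has H4-C4 measuring 1.32 Å at the transition state. The forecast of 1.42 Å for H4-C4 proved 0.10 Å too long, which counts as a hit. On the oxygen side, the route of H3, the same structure has O3-H3 measuring 1.27 Å and H3-O7 measuring 1.13 Å.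

How far has each bond come? The charges are IAO charges and the bond orders are of Wiberg's kind, in the IAO basis, at B3LYP-D3(BJ)/def2-SVP. In plain bond orders, the bond order of H4-C1 at the transition state, 0.43, is smaller than that of H3-O7, 0.51, and the bond order of O3-H3 at the transition state, 0.36, is smaller than that of H4-C4, 0.48. For the two bonds to H4, H4-C1 has covered 47% of the way to its product bond order at the transition state, and H4-C4 has covered 48% of the way to its product bond order. H4-C4 and H4-C1 are about equally far along at the transition state. For the two bonds to H3, H3-O7 has covered 57% of the way to its product bond order at the transition state, and O3-H3 has covered 56% of the way to its product bond order. H3-O7 and O3-H3 are about equally far along at the transition state. On average the four forming and breaking bonds stand at 52% of their change in bond order at the transition state, and the structure has a synchronicity of 0.94 at the transition state. The blind forecast that the transition state would be late does not hold: the transition state is central.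

Next, the electrons. On the orbital side, the gap from the HOMO of partner B to the LUMO of partner A at B3LYP-D3(BJ)/def2-SVP, 8.0 eV, is larger than the gap from the HOMO of partner A to the LUMO of partner B at B3LYP-D3(BJ)/def2-SVP, 7.3 eV. Partner A has given up 0.14 e of charge at the transition state, and partner B has taken up 0.14 e of charge at the transition state.

The remaining question is what all this costs. Unless the sentence names something else, read every energy as electronic energy at ωB97M-V/def2-TZVP on geometries from B3LYP-D3(BJ)/def2-SVP in the gas phase and every barrier as measured from the complex of the two partners. The step as drawn carries a reaction energy of 14.2 kcal/mol in electronic energy between the minima at the two ends of the path at ωB97M-V/def2-TZVP//B3LYP-D3(BJ)/def2-SVP in the gas phase. Bending the two molecules into their saddle-point shapes is a separate bill. The electronic distortion energy of partner B at B3LYP-D3(BJ)/def2-SVP in the gas phase, 15.6 kcal/mol, is smaller than that of partner A, 57.4 kcal/mol. Set against that bill stands an electronic interaction energy of -51.8 kcal/mol between the two distorted partners at the transition state at B3LYP-D3(BJ)/def2-SVP in the gas phase. Then comes the climb itself. The barrier in electronic energy above the complex of the two partners in the gas phase, always with the saddle point and the minima on both sides as optimised at B3LYP-D3(BJ)/def2-SVP, comes to 33.3 kcal/mol at B3LYP-D3(BJ)/def2-SVP, 36.1 kcal/mol at B3LYP-D3(BJ)/6-31G(d), 37.8 kcal/mol at M06-2X/def2-TZVP, 38.6 kcal/mol at ωB97X-D/6-311+G(d,p) and 39.3 kcal/mol at ωB97M-V/def2-TZVP. The blind forecast of 41.0 kcal/mol for the barrier in electronic energy above the complex of the two partners at ωB97M-V/def2-TZVP//B3LYP-D3(BJ)/def2-SVP in the gas phase proved 1.7 kcal/mol too high, which counts as a hit.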